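The reaction is drawn as `CC(=O)[c:8]1nc[cH:3][n:7][n:2]1.CC(C)C[C:5]#[CH:4]>>CC(=O)[c:8]1nc[cH:3][c:5](CC(C)C)[cH:4]1.[N:7]#[N:2]`. On the six-membered ring of the left-hand molecule, an acetyl group sits on C8, whose ring neighbours are N2 and the other ring nitrogen, while C3 carries a hydrogen and stands next to N7. Partner A is `CC(=O)[c:8]1nc[cH:3][n:7][n:2]1`, which bears N2, C3, N7 and C8, and partner B is `[CH:4]#[C:5]CC(C)C`, which bears C4 and C5. In partner B, C4 is the terminal carbon with its hydrogen, and C5 carries the isobutyl group. The step drawn here, read from left to right, is a Diels-Alder reaction of a triazine or pyridazine with an alkyne in which dinitrogen leaves in the same kinetic step. From the saddle point the path followed at this level leads down to the aromatic ring and dinitrogen and passes the bicyclic adduct's geometry without stopping at a minimum.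

The drawing shows two bonds that form, C8-C4 and C3-C5, and two that break, C8-N2 and N7-C3. The acetyl-bearing carbon therefore meets the terminal alkyne carbon, and N2 and N7 leave the ring as dinitrogen. How close have the new partners come at the transition state, and have the ring bonds begun to stretch? The optimised structure has C8-C4 at 2.09 Å and C3-C5 at 2.25 Å and C8-N2 at 1.39 Å and N7-C3 at 1.37 Å at the transition state. For comparison, the ring starts with C8-N2 measuring 1.34 Å at the reactant end of the path and N7-C3 measuring 1.33 Å.

How far has each bond come? Bond orders are Wiberg bond orders in the IAO basis and charges are IAO charges, at B3LYP-D3(BJ)/def2-SVP. Among the new bonds, C8-C4 has made 26% of its change in bond order at the transition state, and C3-C5 has made 21% of its change in bond order. In the ring, C8-N2 has made 16% of its change in bond order, and N7-C3 has made 13% of its change in bond order. Where on the path does this place the saddle point? On average the four forming and breaking bonds stand at 19% of their change in bond order, and the transition state is early. What shape does the path take? The path runs in two stages through a single transition state, with no minimum between them. As for the sequence, along the path C8-N2 lags behind C8-C4, and along the path N7-C3 lags behind C3-C5.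

How high is the climb? What follows is electronic energy at ωB97M-V/def2-TZVP on geometries from B3LYP-D3(BJ)/def2-SVP in the gas phase, with each barrier counted from the separated molecules, wherever nothing else is named. The calculation places the saddle point at a 21.4 kcal/mol barrier in electronic energy above the separated molecules at ωB97M-V/def2-TZVP//B3LYP-D3(BJ)/def2-SVP in the gas phase. What does it cost to bend each partner into shape, and what do they regain from each other? At the smaller basis set, the 27.1 kcal/mol of electronic energy to distort partner A, the 10.3 kcal/mol of electronic energy to distort partner B and the electronic interaction energy of -19.5 kcal/mol between them add up to the barrier of 17.9 kcal/mol in electronic energy above the separated molecules at B3LYP-D3(BJ)/def2-SVP in the gas phase. Which partner gives electrons? Partner B has given up 0.11 e of charge at the transition state, and partner A has taken up 0.11 e of charge at the transition state. Where does the step end? The path closes with a reaction energy of -106.3 kcal/mol in electronic energy between the separate, relaxed molecules of the two sides at ωB97M-V/def2-TZVP//B3LYP-D3(BJ)/def2-SVP in the gas phase.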